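A: On seeing `c12c(CCCc3c-2cccc3)c[n:6]c2n1c1c(cccc1)n2.CNC(=O)[CH2:3][Cl:4]>>c12c(-c3ccccc3CCC2)n2c3ccccc3nc2[n+:6]([CH2:3]C(NC)=O)c1.[Cl-:4]`, the forecaster reasoned that N6 would attack C3 from the back with its in-plane lone pair and expel chloride.

B: The drawing shows a displacement of halide from an alkyl halide by a pyridine-type ring nitrogen. What did the forecaster take to be the main cost?

A: Two neutral partners become a cation and a chloride anion. The forecaster judged that separation of charge to be the main cost.

B: Did anything pull the other way?

A: The forecaster argued that N6 should be an unusually good nucleophile. It reasoned that the fused pyrimidine and the benzimidazole nitrogen would give a guanidine-like push of electron density. The forecaster thought the large ring system should help carry the positive charge. It also expected the amide carbonyl to activate C3 and the amide hydrogen to help the departing chloride.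

B: And what counted against those features?

A: The forecaster thought the ring junction beside N6 should hinder the attack moderately. It assumed that contacts between the partners would be partly lost at the tight transition state and that this would add to the free energy barrier.

B: What about the two changing bonds?

A: The forecaster expected C3-Cl4 to be stretched well beyond its normal length. It expected N6-C3 to stay clearly longer than the final bond.

B: How high is the barrier, then?

A: Before any figure, energies are gas-phase free energy (low modes after Grimme, at 298 K and 1 atm), counted from the partners' complex, unless said otherwise. Both geometries and energies are those of OrbMol v2 (a neural network potential). The calculation arrives at a barrier that comes to 34.7 kcal/mol. The blind forecast of 25.0 kcal/mol for the barrier turned out 9.7 kcal/mol too low. The path started from a single initial conformer.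

B: Now the transition state. How far have the two bonds changed there?

A: One definition comes in here: Wiberg bond orders and charges stem from GFN2-xTB. The saddle point carries a bond order of 0.44 for N6-C3 at the saddle point beside a bond order of 0.41 for C3-Cl4.

B: And C3-Cl4 in ångströms, the bond that breaks?

A: Two pictures of it stand side by side: a C3-Cl4 distance of 1.79 Å at the reactant end of the path and a C3-Cl4 distance of 2.41 Å at the saddle. The forecast of 2.30 Å for C3-Cl4 proved 0.11 Å too short.

B: And N6-C3, the bond that forms?

A: The optimised structures have N6-C3 of length 1.48 Å at the end of the path and an N6-C3 distance of 1.90 Å in the transition state. The forecast of 2.02 Å for N6-C3 ended up 0.12 Å too long. The potential was built to copy ωB97M-V/def2-TZVPD.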